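Before any number is quoted, what has to happen? In `[BH3-:2][NH3+:4].COC(=O)OC[C:3](C)=[O:1]>>[BH2:2][NH2:4].COC(=O)OC[C@@H:3](C)[OH:1]` two bonds form, H4-O1 and H2-C3, and two bonds break, H4-N4 and B2-H2. The hydrogen H2 leaves boron for the ketone carbon C3, and H4 leaves nitrogen for the oxygen O1. C3-O1 drops to a single bond, and the carbonate group of `COC(=O)OCC(C)=O` keeps every bond it has as drawn. The products are `BN` and the alcohol `COC(=O)OC[C@@H](C)O`.

How high is the saddle point, and high above what? A barrier is a difference, and its terms must be fixed before it is quoted. In this account what follows is electronic energy at ωB97M-V/def2-TZVP on geometries from B3LYP-D3(BJ)/def2-SVP in the gas phase wherever nothing else is named, with each barrier counted from the separated molecules. Under that convention the calculation finds a 5.0 kcal/mol barrier in electronic energy above the separated molecules at ωB97M-V/def2-TZVP//B3LYP-D3(BJ)/def2-SVP in the gas phase.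

Is that the number a rate depends on? Bare electronic energy treats the nuclei as if they stood still. Zero-point energy is the vibrational energy that a molecule keeps even in its lowest state, because its nuclei can never be entirely at rest. With it included the same saddle point gives a 5.3 kcal/mol barrier in electronic energy with zero-point energy above the separated molecules at ωB97M-V/def2-TZVP//B3LYP-D3(BJ)/def2-SVP in the gas phase. What does the thermal correction do? The next kind is a 3.8 kcal/mol barrier in enthalpy above the separated molecules at ωB97M-V/def2-TZVP//B3LYP-D3(BJ)/def2-SVP in the gas phase. And the free energy? Here the computed value is an 18.3 kcal/mol barrier in free energy (harmonic, 1 atm) above the separated molecules at ωB97M-V/def2-TZVP//B3LYP-D3(BJ)/def2-SVP in the gas phase. As a shift, going from electronic energy to free energy (harmonic, 1 atm) at B3LYP-D3(BJ)/def2-SVP in the gas phase raises the barrier, counted from the separated molecules, by 13.3 kcal/mol. Does the handling of the softest vibrations matter? Treating them otherwise yields a 17.9 kcal/mol barrier in free energy (low modes after Grimme, 1 atm) above the separated molecules at ωB97M-V/def2-TZVP//B3LYP-D3(BJ)/def2-SVP in the gas phase. Which standard state is meant? With the other one the harmonic result is a 16.4 kcal/mol barrier in free energy (harmonic, 1 M) above the separated molecules at ωB97M-V/def2-TZVP//B3LYP-D3(BJ)/def2-SVP in the gas phase, and the companion treatment of the low modes gives a 16.0 kcal/mol barrier in free energy (low modes after Grimme, 1 M) above the separated molecules at ωB97M-V/def2-TZVP//B3LYP-D3(BJ)/def2-SVP in the gas phase.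

What if the geometries stay and only the level changes? Side by side, on the geometries optimised at B3LYP-D3(BJ)/def2-SVP, the saddle point's and those of the minima on both sides, the barrier in electronic energy above the separated molecules in the gas phase comes to -1.6 kcal/mol at B3LYP-D3(BJ)/def2-SVP, 1.7 kcal/mol at M06-2X/6-31G(d), 0.4 kcal/mol at ωB97X-D/def2-SVP and 5.0 kcal/mol at ωB97M-V/def2-TZVP. Against the level of the geometry itself, set against B3LYP-D3(BJ)/def2-SVP, M06-2X/6-31G(d)//B3LYP-D3(BJ)/def2-SVP raises the barrier, counted from the separated molecules, by 3.3 kcal/mol, both in electronic energy in the gas phase. Likewise, set against B3LYP-D3(BJ)/def2-SVP, ωB97X-D/def2-SVP//B3LYP-D3(BJ)/def2-SVP raises the barrier, counted from the separated molecules, by 2.0 kcal/mol, both in electronic energy in the gas phase.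

What remains is the medium, and two solvents are each described by two continuum models. For the first solvent, going from the gas phase to a conductor-like polarizable continuum model of toluene at B3LYP-D3(BJ)/def2-SVP, in electronic energy, raises the barrier, counted from the separated molecules, by 6.5 kcal/mol. With the second model of the same solvent, going from the gas phase to the SMD (solvation model based on density) continuum model of toluene at B3LYP-D3(BJ)/def2-SVP, in electronic energy, raises the barrier, counted from the separated molecules, by 6.8 kcal/mol. For the other solvent, going from the gas phase to a conductor-like polarizable continuum model of acetonitrile at B3LYP-D3(BJ)/def2-SVP, in electronic energy, raises the barrier, counted from the separated molecules, by 11.7 kcal/mol. Finally, going from the gas phase to the SMD (solvation model based on density) continuum model of acetonitrile at B3LYP-D3(BJ)/def2-SVP, in electronic energy, raises the barrier, counted from the separated molecules, by 13.2 kcal/mol.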